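`C[C@H:3]1[C:8](=[O:5])[CH2:2][CH:6]=[C:1]1c1ccccc1F`

I start with what sits on the ring. The starting material is a five-membered ring holding a ketone and one double bond. The carbonyl carbon C8, with its oxygen O5, has two ring neighbours: C2, a plain methylene, and C3, which carries a methyl group and one hydrogen. Beyond C3 stands C1, which bears the fluorophenyl ring and is double-bonded to C6, and C6 is joined to C2. The drawing `C[C@H:3]1[C:8](=[O:5])[CH2:2][CH:6]=[C:1]1c1ccccc1F` has one stereocentre, at C3, and `C[C@@H:3]1[C:8](=[O:5])[CH2:2][CH:6]=[C:1]1c1ccccc1F` is its mirror image.

The carbonyl carbon has to leave. C3-C8 and C2-C8 break, and C8 departs with O5 as carbon monoxide. C3-C1 and C6-C2 rise to double bonds, C8-O5 rises to a triple bond, and C1-C6 drops to a single bond, leaving a diene with the fluorophenyl ring on C1. Both paths make and break these very bonds. They part at the geometry of the new double bond between C3 and C1. One path is `C[C@H:3]1[C:8](=[O:5])[CH2:2][CH:6]=[C:1]1c1ccccc1F>>C/[CH:3]=[C:1](\c1ccccc1F)[CH:6]=[CH2:2].[C-:8]#[O+:5]`, giving the Z-alkene `C=C/C(=C/C)c1ccccc1F`. The other is `C[C@@H:3]1[C:8](=[O:5])[CH2:2][CH:6]=[C:1]1c1ccccc1F>>C/[CH:3]=[C:1](/c1ccccc1F)[CH:6]=[CH2:2].[C-:8]#[O+:5]`, giving the E-alkene `[CH2:2]=[CH:6]/[C:1](=[CH:3]\C)c1ccccc1F`. The two paths are drawn from mirror images of the ketone, but either enantiomer can take either path. In the Z-alkene the methyl group on C3 stands on the same side as the fluorophenyl ring, and in the E-alkene it stands on the same side as the vinyl arm.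

The forecaster reasoned that the two ring ends would turn as the ring opened. It reasoned that the methyl group on C3 would swing either outward or inward. It thought that the inward swing would push the methyl group close to the departing carbonyl carbon and, mistakenly, to the hydrogen on C6, which points away; the hydrogen that an inward methyl group nears is on C2. The forecaster judged that the outward swing would leave the methyl group in open space. The forecaster reasoned that the outward swing belonged to the Z-alkene path and the inward swing to the E-alkene path. The forecaster expected that the Z-alkene path would have the lower barrier. The forecaster guessed a figure for the gap between the two barriers.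

Unless something else is named, an energy here is an electronic energy at ωB97M-V/def2-TZVP on geometries from B3LYP-D3(BJ)/def2-SVP in the gas phase, and a barrier is counted from the reactant at its lowest located minimum. On the order of the two paths, the blind forecast that the Z-alkene path would have the lower barrier holds: the barrier in electronic energy above the reactant at its lowest located minimum at ωB97M-V/def2-TZVP//B3LYP-D3(BJ)/def2-SVP in the gas phase on the Z-alkene path, 55.1 kcal/mol, is lower than that on the E-alkene path, 59.8 kcal/mol. The blind forecast of 3.0 kcal/mol for the gap by which the Z-alkene path would lie below the other, both barriers taken in electronic energy above the reactant at its lowest located minimum at ωB97M-V/def2-TZVP//B3LYP-D3(BJ)/def2-SVP in the gas phase, came out 1.7 kcal/mol too small, which counts as a hit.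

Now the saddle points, one path at a time, with the two ring bonds to C8 as the thing to watch. The bond orders are of Wiberg's kind, in the IAO basis, at B3LYP-D3(BJ)/def2-SVP. On the Z-alkene path the saddle point has C3-C8 at 2.10 Å and C2-C8 at 2.14 Å at the Z-alkene transition state. C3-C8 stands at 57% of its change in bond order, and C2-C8 stands at 59% of its change in bond order. As to its place along the path, the Z-alkene transition state is central.

On the E-alkene path the saddle point has C3-C8 at 2.04 Å and C2-C8 at 2.27 Å at the E-alkene transition state. C3-C8 stands at 54% of its change in bond order, and C2-C8 stands at 66% of its change in bond order. In the same terms, the E-alkene transition state is late.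

With both saddle points in view, the two barriers can be set against each other once more. The Z-alkene path is favoured over the E-alkene path, of the paths computed. As a figure, the barrier in electronic energy above the reactant at its lowest located minimum at ωB97M-V/def2-TZVP//B3LYP-D3(BJ)/def2-SVP in the gas phase of the E-alkene path lies 4.7 kcal/mol above that of the Z-alkene path. A second pair of barriers sits beside these: the barrier in electronic energy above the reactant at its lowest located minimum at B3LYP-D3(BJ)/def2-SVP in the gas phase on the Z-alkene path, 52.9 kcal/mol, is lower than that on the E-alkene path, 57.3 kcal/mol. For the separated products on each path, the reaction energy in electronic energy between the separate, relaxed molecules of the two sides at ωB97M-V/def2-TZVP//B3LYP-D3(BJ)/def2-SVP in the gas phase on the E-alkene path, 27.3 kcal/mol, is higher than that on the Z-alkene path, 25.1 kcal/mol.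

Back to the saddle points, one bond at a time. Take C3-C8. Here C3-C8 at the Z-alkene transition state, 2.10 Å, is longer than that bond at the E-alkene transition state, 2.04 Å, and the share of its change in bond order that C3-C8 has made at the Z-alkene transition state, 57%, and that at the E-alkene transition state, 54%, are about the same. Now take C2-C8. Here C2-C8 at the Z-alkene transition state, 2.14 Å, is shorter than that bond at the E-alkene transition state, 2.27 Å, and the share of its change in bond order that C2-C8 has made at the Z-alkene transition state, 59%, is smaller than that at the E-alkene transition state, 66%.

And the C2-C8 distance at the transition state, does it go along with the barrier here?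

In this pair the lower barrier in electronic energy above the reactant at its lowest located minimum at ωB97M-V/def2-TZVP//B3LYP-D3(BJ)/def2-SVP in the gas phase goes with the shorter C2-C8 distance at the transition state.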